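Exam question: what happens, bond by bond and along the energy path, when the four-membered ring opens in `Clc1ccc([C@@H:7]2[CH:4]=[CH:3][O:8]2)cc1>>Clc1ccc(/[CH:7]=[CH:4]/[CH:3]=[O:8])cc1`?

The reactant `Clc1ccc([C@@H:7]2[CH:4]=[CH:3][O:8]2)cc1` carries a chlorophenyl group on C7, and C7 also bears one hydrogen. C7 is bonded to O8 and to C4. C4 and C3 each bear one hydrogen and are joined by the double bond of the ring, and C3 is bonded to O8, which closes the ring. The chlorine stands on the benzene ring, opposite the carbon joined to C7.

The product `[O:8]=[CH:3]/[CH:4]=[CH:7]/c1ccc(Cl)cc1` is an open chain: the chlorophenyl group still stands on C7, C7 and C4 are joined by a double bond, and O8 sits on C3 as a carbonyl oxygen. C3 keeps its hydrogen, so the chain ends in an aldehyde group.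

Comparing the two sides gives the list of changes. O8-C7 breaks. O8-C3 rises to a double bond. C4-C7 rises to a double bond. C3-C4 drops to a single bond. As drawn, from left to right, this step is a four-electron ring opening of a 2H-oxete.

The answer now goes along the path from the ring end. In what follows, energies are given in electronic energy at B3LYP-D3(BJ)/def2-SVP in the gas phase, unless something else is named, and a barrier is counted from the minimum at the reactant end of the path. Also, bond orders are Wiberg bond orders in the IAO basis. The bond to read along the way is O8-C7, the one bond of the ring that breaks. 22% into the stretch of the path in which the bonds change, the electronic energy at B3LYP-D3(BJ)/def2-SVP in the gas phase stands at 10.0 kcal/mol above the minimum at the reactant end of the path; O8-C7 is 1.72 Å long (bond order 0.76).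

How high is the barrier? The calculation gives a 16.3 kcal/mol barrier in electronic energy above the minimum at the reactant end of the path at B3LYP-D3(BJ)/def2-SVP in the gas phase. Beside it stands a 20.8 kcal/mol barrier in electronic energy above the minimum at the reactant end of the path at ωB97M-V/def2-TZVP//B3LYP-D3(BJ)/def2-SVP in the gas phase.

Where does the transition state lie? The transition state comes at 54% of the stretch of the path in which the bonds change. Judged by how far the bond changes have come, the transition state is central.

Where in that stretch does the change in O8-C7 reach its midpoint? O8-C7 is half changed at 56% of the stretch of the path in which the bonds change.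

How many stages does the path have? The path has a single stage.

Back at the transition state, O8-C7 is the bond to read: 54% into the stretch of the path in which the bonds change, the electronic energy at B3LYP-D3(BJ)/def2-SVP in the gas phase stands at 16.3 kcal/mol above the minimum at the reactant end of the path; O8-C7 is 1.97 Å long (bond order 0.50). The point at 54% of that stretch is not the path's end: its energy stands 49.6 kcal/mol above the minimum at the product end of the path. The step comes with a -33.3 kcal/mol reaction energy in electronic energy between the minima at the two ends of the path at B3LYP-D3(BJ)/def2-SVP in the gas phase.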